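`CC(=O)[N-:5][N+:4](C)=[CH2:7].CC(C)[C:6]#[CH:9]>>CC(=O)[N:5]1[N:4](C)[CH2:7][C:6](C(C)C)=[CH:9]1`

`CC(=O)[N-:5][N+:4](C)=[CH2:7].c1cncc([C:6]#[CH:9])c1>>CC(=O)[N:5]1[N:4](C)[CH2:7][C:6](c2cccnc2)=[CH:9]1`

Taken from left to right as drawn, each of the two reactions is a 1,3-dipolar cycloaddition of an azomethine imine to an alkyne.

The isopropyl member and the 3-pyridyl member differ in one group, the one on C6: an isopropyl group in the one, a 3-pyridyl group in the other. The left-hand side of each reaction holds two separate molecules. One is the azomethine imine: N4 carries a positive formal charge, a methyl group and a double bond to the methylene carbon C7, while N5, bonded to N4, carries a negative formal charge and an acetyl group. The other is a terminal alkyne, with C6 triply bonded to C9 and a hydrogen on C9. The right-hand side holds one neutral molecule, built on a five-membered ring of N5, N4, C7, C6 and C9. Two bonds are new on this side: C7-C6 forms, and N5-C9 forms. No bond between two atoms is gone. C7-N4 drops to a single bond, and C6-C9 is drawn as a double bond in place of the triple bond. The changed group stands directly on C6, an atom whose bonds change, on both sides of the reaction. On the left, C6 is an alkyne carbon; on the right, it is a ring carbon joined to C7 and C9. The isopropyl group is attached through its central carbon, the 3-pyridyl group through a carbon of its six-membered ring, with one further carbon between that carbon and the ring nitrogen.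

The four numbers rest on the structures optimised at B3LYP-D3(BJ)/def2-SVP; lower means more negative or less positive, and a lower member is named only where the two differ by more than 1.0 kcal/mol; neither the kind of energy nor the medium changes: each number is an electronic reaction energy in the gas phase; both reaction energies are defined alike: the difference between the separate, relaxed molecules of the two sides, with the left-hand side subtracted.

The isopropyl member's reaction energy at B3LYP/def2-SVP amounts to -55.9 kcal/mol, the 3-pyridyl member's to -58.3 kcal/mol; the 3-pyridyl member's reaction energy is the lower of the two, by 2.4 kcal/mol.

Taken at B3LYP-D3(BJ)/def2-SVP, the reaction energy is -64.0 kcal/mol in the isopropyl member's case and -66.4 kcal/mol in the 3-pyridyl member's; the difference comes to 2.4 kcal/mol, and the lower value belongs to the 3-pyridyl member.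

The difference, the 3-pyridyl member's reaction energy less the isopropyl member's, is what a formal exchange would cost or give: the 3-pyridyl member's reaction forwards together with the isopropyl member's backwards.

The isopropyl member's reaction energy shifts by -8.1 kcal/mol between B3LYP/def2-SVP and B3LYP-D3(BJ)/def2-SVP; the 3-pyridyl member's shifts by -8.1 kcal/mol: the difference stays at -2.4 kcal/mol, the same to the tenth.

In this class, where 263 pairs of 257 reactions are counted, the median shift of a reaction energy is 7.6 kcal/mol in size, the median change of a difference 0.6 kcal/mol; eight in ten differences change by 0.9 kcal/mol or less; for the 214 pairs that can be ranked at B3LYP/def2-SVP, the ranking at B3LYP-D3(BJ)/def2-SVP is the same in 193, reversed in none and too close to call in 21; this pair is one of the pairs counted for the class.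

In the case of one more pair from this class, the difference at B3LYP-D3(BJ)/def2-SVP can be put equal to the one at B3LYP/def2-SVP, a rule that is off by 0.9 kcal/mol or less eight times out of ten; of the 214 ranked pairs the ranking survives in 193; single reaction energies are shifted at least twice as much, 7.6 kcal/mol against 0.6 kcal/mol in the median; the 0.9 kcal/mol reflects how the differences scatter, not how accurate either level is.

The rule holds exactly here: the difference is the same to the tenth at both settings; the 3-pyridyl member stays the lower member, at B3LYP/def2-SVP and at B3LYP-D3(BJ)/def2-SVP.

How often such an estimate holds was counted on some computed cases of the class; for further cases it may hold less often.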